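`C[c:7]1[n:1][cH:10][cH:5][n:3][n:9]1.CS[C:11](C)=[CH2:8]>>CS[C@@:11]1(C)[C@@H:5]2[CH:10]=[N:1][C@@:7](C)([N:9]=[N:3]2)[CH2:8]1`

`C[c:7]1[n:1][cH:10][cH:5][n:3][n:9]1.C[C:11](C)=[CH2:8]>>C[C@:7]12[N:1]=[CH:10][C@H:5]([N:3]=[N:9]1)[C:11](C)(C)[CH2:8]2`

Taken from left to right as drawn, each of the two reactions is a Diels-Alder reaction of an azine with an alkene or allene.

One group separates the two: on C11 the methylthio member carries a methylthio group, and the methyl member carries a methyl group in that place. The left-hand side of each reaction holds two molecules: the azine, whose ring runs C7, N1, C10, C5, N3, N9 and which has a methyl group on C7, and an alkene, whose methylene end C8 is double-bonded to C11. The right-hand side holds one bridged bicyclic molecule. In both members two bonds form, C7-C8 and C5-C11, and they join the two alkene carbons to the ring atoms C7 and C5, which are the bridgeheads of the product. Three two-atom bridges link these bridgeheads: N3-N9, C10-N1 and C11-C8. C8-C11 drops to a single bond. N9-N3 and N1-C10 are drawn as double bonds on the right-hand side, and C7-N9, N3-C5, C7-N1 and C10-C5 as single bonds, so the alternating bonds of the azine ring are gone. The changed group sits directly on C11, an atom whose bonds change: on the left-hand side on an alkene carbon, on the right-hand side on the bridge carbon bonded to C5.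

Lower means further towards the negative; at 1.0 kcal/mol or less apart, two reaction energies are too close to call; one definition serves both members: right-hand side less left-hand side, taken between the separate, relaxed molecules of the two sides; the reaction energies compared are electronic ones, for the gas phase; the structures of reactants and products were optimised once, at B3LYP-D3(BJ)/def2-SVP, and both levels use them. At B3LYP/def2-SVP, 1.7 kcal/mol is computed as the reaction energy of the methylthio member, -2.1 kcal/mol as that of the methyl member; the methyl member's reaction energy is the lower of the two, by 3.8 kcal/mol. At B3LYP-D3(BJ)/def2-SVP the methylthio member shows a reaction energy of -10.1 kcal/mol, the methyl member one of -12.5 kcal/mol; the methyl member's reaction energy is the lower of the two, by 2.4 kcal/mol. Run the methyl member's reaction forwards and the methylthio member's backwards, on paper: the energy of that exchange is the methyl member's reaction energy less the methylthio member's. On going from B3LYP/def2-SVP to B3LYP-D3(BJ)/def2-SVP the reaction energy of the methylthio member shifts by -11.8 kcal/mol, the one of the methyl member by -10.4 kcal/mol; the difference reads -3.8 kcal/mol at B3LYP/def2-SVP and -2.4 kcal/mol at B3LYP-D3(BJ)/def2-SVP and so changes by 1.4 kcal/mol. The count for this class covers 319 pairs built from 277 reactions: by size, reaction energies shift by 10.3 kcal/mol in the median and differences change by 1.0 kcal/mol; eight in ten differences change by no more than 2.0 kcal/mol; for the 261 pairs that can be ranked at B3LYP/def2-SVP, the ranking at B3LYP-D3(BJ)/def2-SVP is the same in 209, reversed in 1 and too close to call in 51; this pair is one of the pairs counted for the class. On a further pair from this class, take the difference as it stands at B3LYP/def2-SVP and use that value at B3LYP-D3(BJ)/def2-SVP: eight pairs out of ten stay within 2.0 kcal/mol; of the 261 ranked pairs the ranking survives in 209; for a single reaction energy the median shift is 10.3 kcal/mol: at least twice a difference's 1.0 kcal/mol; the 2.0 kcal/mol reflects how the differences scatter, not how accurate either level is. In this pair the difference changes by 1.4 kcal/mol, within the rule's 2.0 kcal/mol; and the methyl member keeps the lower reaction energy from B3LYP/def2-SVP to B3LYP-D3(BJ)/def2-SVP.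

How often such an estimate holds was counted on some computed cases of the class; for further cases it may hold less often.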